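Three species stand on the left of the drawing and three on the right: `CCOC(=O)C1=C(C)O[C@@H]2O[C@@H](CO)[C@H](OCc3ccccc3)[C@H]([OH:9])[C@@H]2[S@@+]1[O-].CC(C)[C:3](=O)[n+:7]1ccc(N2CCCC2)cc1.CC(=O)[O-:1]>>CCOC(=O)C1=C(C)O[C@@H]2O[C@@H](CO)[C@H](OCc3ccccc3)[C@H]([O:9][C:3](=O)C(C)C)[C@@H]2[S@@+]1[O-].CC(=O)[OH:1].c1c[n:7]ccc1N1CCCC1`

The change drawn is an acyl transfer from an acyl pyridinium ion to an alcohol, with a carboxylate taking the proton.

What can be read off the drawing? On the left, O9 and H9 make up a hydroxyl group on a ring carbon of the substrate. The acyl carbon C3 of the isobutyryl group is bonded to the ring nitrogen N7, which bears the positive charge. The acetate bears its negative charge on O1. On the right, O9 is bonded to C3 in an ester, the former H9 sits on O1, and N7 is the neutral ring nitrogen of the pyrrolidinopyridine. So O9-C3 and H9-O1 form, while C3-N7 and O9-H9 break.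

The forecaster was given the drawings, the changing bonds, the method and what was asked, and no number.

How high should the barrier be? The forecaster reasoned that the branching next to C3 and the secondary position of O9 should raise it. The forecaster argued that the pyrrolidino group would stabilise the acyl pyridinium and make the pyridine a poorer leaving group. Against that, acetate should be a very strong base in the gas phase, and proton removal should be easy. The forecaster thought charge neutralisation between the two ions would drive the reaction.

What should the transition state look like? The forecaster pictured the highest point as the addition event. It expected H9 to sit closer to O1 than to O9, because acetate would be so basic and the oxygen O9 would have no other stabilisation. H9-O1 should be clearly formed and longer than a normal hydroxyl bond. The forecaster reasoned that the acyl carbon would be highly reactive and that the transition state would be somewhat early in heavy-atom motion. O9-C3 should be substantially developed, though longer than a finished single bond.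

The neural network potential OrbMol v2 yielded the geometries and energies. The potential approximates ωB97M-V with def2-TZVPD. A small network taught on like steps at the potential's target DFT level adjusted the electronic energies and left the geometries unchanged. Barriers are counted from the minimum on the reactant side, in gas-phase electronic energy; in that minimum the molecules form a single complex.

How high does the barrier lie, then? The calculation finds an activation barrier of 4.9 kcal/mol. The blind guess of 12.0 kcal/mol for the barrier ended up 7.1 kcal/mol too high. For the overall change it finds a -16.3 kcal/mol reaction energy between the path's two minima, the products staying together as one complex. Only one starting conformer and arrangement of the partners was followed.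

Next come the bonds. The Wiberg bond orders were taken from GFN2-xTB.

How far has the new bond to the acyl carbon come? The computed structure has an O9-C3 bond order of 0.20 in the transition state, with O9-C3 at 2.22 Å at the saddle point and O9-C3 at 1.37 Å in the path's last minimum. The blind forecast of 1.75 Å for O9-C3 at the saddle point ended up 0.47 Å too short.

And the bond to the leaving nitrogen? Its computed values are C3-N7 at 1.46 Å at the path's reactant end and C3-N7 at 1.49 Å in the transition state, along with a C3-N7 bond order of 0.89.

Where does the proton stand? The breaking hydroxyl bond has O9-H9 measuring 1.01 Å at the start of the path and O9-H9 at 1.39 Å at the transition state, and it carries an O9-H9 bond order of 0.23. On the acetate side the saddle point shows an H9-O1 bond order of 0.61, with H9-O1 measuring 1.08 Å in the transition structure and H9-O1 at 0.97 Å at the product end. The blind guess of 1.15 Å for H9-O1 at the transition state proved 0.07 Å too long. The electronic energies include no zero-point energy, while a hydrogen moves in this step. At the end of this path the pyridine has left the carbon; a shallow tetrahedral adduct on the way is not ruled out at the reference level.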